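`C/[CH:6]=[CH:3]/[CH:8]=[CH2:4].O=C1C=C(Br)C(=O)[CH:1]=[CH:2]1>>C[C@@H:6]1[CH:3]=[CH:8][CH2:4][C@H:1]2C(=O)C(Br)=CC(=O)[C@@H:2]12`

`F/[CH:6]=[CH:3]/[CH:8]=[CH2:4].O=C1C=C(Br)C(=O)[CH:1]=[CH:2]1>>O=C1C=C(Br)C(=O)[C@@H:1]2[CH2:4][CH:8]=[CH:3][C@@H:6](F)[C@H:2]12`

One class holds both reactions shown: taken from left to right as drawn, either one is a Diels-Alder reaction.

The single change between the two reactions is the group on C6: the methyl member carries a methyl group there, the fluoro member a fluoro group. The left-hand side of each reaction holds two separate molecules. One is an open chain of four carbons in the sequence C4, C8, C3, C6, drawn with double bonds at C4-C8 and C3-C6 and a single bond at C8-C3. The other, identical in both members, is a six-membered ring with two carbonyl groups and a bromine atom, drawn with a double bond at C1-C2. The right-hand side of each reaction holds one molecule, in which a new six-membered ring of C1, C2, C6, C3, C8 and C4 shares the C1-C2 bond with the ring of the left-hand side. Two bonds form, C4-C1 and C6-C2. No bond breaks: C4-C8, C3-C6 and C1-C2 each drop to a single bond, and C8-C3 rises to a double bond. On the left-hand side, the varied group sits on a chain end, C6, an atom whose bonds change. On the right-hand side, it sits on that same atom, now a ring member bonded to C2.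

Two reaction energies within 1.0 kcal/mol of each other are too close to call; otherwise the more negative one is named as the lower; both reaction energies are defined alike: the difference between the separate, relaxed molecules of the two sides, with the left-hand side subtracted; what is compared throughout is the electronic reaction energy in the gas phase; structures are not part of the comparison: reactants and products are those optimised at B3LYP-D3(BJ)/def2-SVP for both levels. At B3LYP-D3(BJ)/def2-SVP, -41.6 kcal/mol is computed as the reaction energy of the methyl member, -43.0 kcal/mol as that of the fluoro member: the fluoro member is lower in reaction energy by 1.4 kcal/mol. The methyl member has a reaction energy of -33.4 kcal/mol at B3LYP-D3(BJ)/def2-TZVP, the fluoro member one of -35.5 kcal/mol, so that the fluoro member lies 2.1 kcal/mol lower. The fluoro member's reaction energy less the methyl member's equals the energy of an exchange on paper, in which the fluoro member's reaction runs forwards and the methyl member's backwards. As the level changes, the methyl member's reaction energy shifts by +8.2 kcal/mol, the fluoro member's by +7.5 kcal/mol; the difference was -1.4 kcal/mol and becomes -2.1 kcal/mol: a change of 0.7 kcal/mol. Within the class (3,580 counted pairs from 3,825 reactions), the median shift of a reaction energy is 7.7 kcal/mol in size, the median change of a difference 0.4 kcal/mol; eight in ten differences change by 0.9 kcal/mol or less; for the 2,304 pairs that can be ranked at B3LYP-D3(BJ)/def2-SVP, the ranking at B3LYP-D3(BJ)/def2-TZVP is the same in 2,049, reversed in 27 and too close to call in 228; this pair is part of that count. If a further pair from the class is to be judged, take the difference at B3LYP-D3(BJ)/def2-TZVP to be its value at B3LYP-D3(BJ)/def2-SVP: within 0.9 kcal/mol of that value eight times out of ten; the ranking is kept in 2,049 of 2,304 ranked pairs; the 0.4 kcal/mol of a difference compares with 7.7 kcal/mol for a reaction energy on its own: at least double; the accuracy of either level is not what these counts test. This pair: a change of 0.7 kcal/mol in the difference, within the 0.9 kcal/mol that covers eight pairs in ten; at B3LYP-D3(BJ)/def2-SVP as at B3LYP-D3(BJ)/def2-TZVP, the lower reaction energy belongs to the fluoro member.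

How often such an estimate holds was counted on some computed cases of the class; for further cases it may hold less often.

B3LYP-D3(BJ)/def2-TZVP puts the reaction energies too high: on the same geometries ωB97M-V/def2-TZVP gives -43.9 kcal/mol for the methyl member and -45.6 kcal/mol for the fluoro member.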